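`C1COC([CH2:3][OH:4])O1.C1CC1[N:9]=[CH2:1]>>C1COC([CH:3]=[O:4])O1.C1CC1[NH:9][CH3:1]`

`c1coc([CH2:3][OH:4])n1.C1CC1[N:9]=[CH2:1]>>c1coc([CH:3]=[O:4])n1.C1CC1[NH:9][CH3:1]`

As drawn, from left to right, either reaction is an uncatalysed transfer of two hydrogens from an alcohol to an imine.

The single change between the two structures is one group: the 1,3-dioxolan-2-yl member has a 1,3-dioxolan-2-yl ring where the oxazol-2-yl member has an oxazol-2-yl ring. Both rings have five atoms. The 1,3-dioxolan-2-yl ring is saturated, holds two oxygens, and is attached through the carbon between them. The oxazol-2-yl ring holds one oxygen, one nitrogen and two double bonds, and is attached through the carbon between its oxygen and its nitrogen. In each alcohol, C3 carries O4, H3, a second hydrogen and the ring, and O4 carries H4. The partner in both reactions is one imine, with a methylene end at C1, a double bond from C1 to N9, and a cyclopropyl group on N9. Two bonds form, H3-C1 and H4-N9, and two break, H3-C3 and O4-H4. C3-O4 rises to a double bond and C1-N9 drops to a single bond. The changed group sits directly on C3, an atom that loses a bond. The products are an aldehyde, in which C3 bears the ring, one hydrogen and O4, and a secondary amine, in which N9 bears the former H4, a cyclopropyl group and the methyl group built on C1.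

A barrier means, for both members, the height above the separated molecules; two barriers that lie 1.0 kcal/mol or less apart count as too close to call; the barriers are given at B3LYP-D3(BJ)/def2-SVP, in the gas phase, all of them; the geometries come from B3LYP-D3(BJ)/def2-SVP for both kinds of energy, the harmonic frequencies from the same level; the free energies are for 298.15 K, each molecule taken as an ideal gas at 1 atm; the free energy, unlike the electronic energy, counts that two separate molecules give up free motion to reach one saddle point.

For the 1,3-dioxolan-2-yl member the barrier in electronic energy is 18.8 kcal/mol, for the oxazol-2-yl member it is 19.5 kcal/mol; at 0.7 kcal/mol apart the two are too close to call.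

The 1,3-dioxolan-2-yl member's barrier stands at 29.2 kcal/mol and the oxazol-2-yl member's at 30.3 kcal/mol in free energy; between the two lies a gap of 1.1 kcal/mol, the 1,3-dioxolan-2-yl member being the lower.

From electronic energy to free energy the 1,3-dioxolan-2-yl member's barrier moves by +10.4 kcal/mol and the oxazol-2-yl member's by +10.8 kcal/mol; the oxazol-2-yl member's barrier less the 1,3-dioxolan-2-yl member's makes a gap of +0.7 kcal/mol before the change and of +1.1 kcal/mol after, a move of 0.4 kcal/mol.

Over 192 counted pairs, made of 189 reactions of this class, by size, the median move is 10.4 kcal/mol for a barrier and 0.4 kcal/mol for a gap, and eight gaps of ten move by 1.0 kcal/mol or less; where the gap is called in electronic energy, in 103 pairs, the order holds in free energy in 88, turns in none and is too close to call in 15; the class's count takes in this pair too.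

If a further pair of this class is in question, the gap in free energy is usually found within 1.0 kcal/mol of the gap in electronic energy; the barriers themselves move at least twice as far: 10.4 kcal/mol in the median against 0.4 kcal/mol; the 1.0 kcal/mol comes from the spread of the gaps' moves and says nothing of the error of the harmonic treatment.

This pair's gap moves by 0.4 kcal/mol, within the allowance of 1.0 kcal/mol; and an order that cannot be called in electronic energy is called in free energy: the lower barrier is the 1,3-dioxolan-2-yl member's.

How often such an estimate holds was counted on some computed cases of the class; for further cases it may hold less often.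

The electronic barriers are better taken from ωB97M-V/def2-TZVP, which on the same geometries gives 29.7 kcal/mol for the 1,3-dioxolan-2-yl member and 31.6 kcal/mol for the oxazol-2-yl member. By those values the 1,3-dioxolan-2-yl member has the lower barrier.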